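What can be read off the drawings alone? One reactant, `[H]/[N:3]=[CH:6]\O`, has a carbon-nitrogen double bond: N3 bears one hydrogen, and C6 bears a hydroxyl group and one hydrogen. The other reactant, `C/[CH:1]=[CH:9]\N`, has a carbon-carbon double bond: C1 bears a methyl group, and C9 bears an amino group. The product, `C[CH:1]1[NH:3][CH:6](O)[CH:9]1N`, is a single ring of four atoms, C1, N3, C6 and C9, and every group named above remains where it was.

Which bonds have to change? C9-C6 forms and C1-N3 forms. C9-C1 drops to a single bond, and C6-N3 drops to a single bond. Nothing is split off, so two molecules give one. The reacting atoms at the saddle point make up a ring of four.

What would one guess from the structures? The forecaster reasoned that a four-membered union of two double bonds should avoid an even arrangement, so one new bond should be well advanced while the other stays long. The forecaster thought that the amino group pushes electron density toward C1, and that the hydroxyl group tempers the electrophilic character of C6 while enriching N3. To the forecaster the pairing of atoms drawn here was a mismatch of polarities, and the barrier was expected to suffer for it. The forecaster judged that C6 would keep some electrophilic character, so the carbon-carbon contact should be the shorter and the more advanced of the two. The carbon-nitrogen closure was expected to remain long, with the methyl group on C1 adding some cost.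

What has to be known first is the geometry. The calculation gives 2.05 Å for C9-C6 and 2.07 Å for C1-N3 at the transition state. On the carbon-carbon distance: the forecast of 2.02 Å for C9-C6 was 0.03 Å too short, which counts as a hit. On the carbon-nitrogen distance: the forecast of 2.30 Å for C1-N3 was 0.23 Å too long.

Distances between different elements are hard to set side by side, and bond orders serve here; charges are IAO charges and bond orders are Wiberg bond orders in the IAO basis, at B3LYP-D3(BJ)/def2-SVP on the data set's geometries. The calculation gives a bond order of 0.38 for C9-C6 at the transition state and a bond order of 0.38 for C1-N3. On how far each has come: C9-C6 has made 41% of its change in bond order, and C1-N3 has made 38% of its change in bond order. On the two forming bonds: the blind forecast that C9-C6 would be further along than C1-N3 at the transition state does not hold: at the transition state, C9-C6 and C1-N3 are about equally far along. The calculation also gives a synchronicity of 0.97 at the transition state. What of the two double bonds? The saddle point shows a bond order of 1.20 for C9-C1 at the transition state and a bond order of 1.29 for C6-N3. On where the saddle point stands between the two sides: the transition state is early.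

How is charge spread over the four ring atoms? The calculation finds C9 with a charge of -0.22 e at the transition state and C6 with a charge of 0.31 e at the two atoms of one new bond. At the atoms of the other new bond it finds C1 with a charge of 0.06 e and N3 with a charge of -0.60 e.

Only now the energies, and a word on what they mean: what follows is electronic energy at B3LYP-D3/TZVP in the gas phase wherever nothing else is named, with each barrier counted from the separate reactants, each as the data set optimised it on its own. The RGD1 data set gives the energies, at B3LYP-D3/TZVP; ours, on the set's geometries, are the bond orders and charges, at B3LYP-D3(BJ)/def2-SVP; the set assigned the saddle point to this reaction with a trained classifier, and it reports no path followed from it at a DFT level. How high is the climb? The calculation gives a barrier in electronic energy at B3LYP-D3/TZVP in the gas phase (above the separate reactants, each as the data set optimised it on its own) that comes to 66.9 kcal/mol. On the barrier: the blind forecast of 37.0 kcal/mol for the barrier in electronic energy at B3LYP-D3/TZVP in the gas phase (above the separate reactants, each as the data set optimised it on its own) was 29.9 kcal/mol too low. How do the two sides compare? The calculation gives a reaction energy in electronic energy at B3LYP-D3/TZVP in the gas phase (between the molecules of the two sides, each as the data set optimised it on its own) that comes to -1.3 kcal/mol. For the way back, opening the ring, it gives a reverse barrier of 68.1 kcal/mol in electronic energy at B3LYP-D3/TZVP in the gas phase (above the product as the data set optimised it on its own).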